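What happens in `[CH:4]#[N+:1][NH-:9].C1CC1[C:5]#[CH:8]>>C1CC1[c:5]1[cH:4][n:1][nH:9][cH:8]1`, and how high is its barrier?

Two bonds have to be made, C4-C5 and N9-C8, and the three bonds C4-N1, N1-N9 and C5-C8 remain as bonds between the same atoms. As drawn, from left to right, this step is a 1,3-dipolar cycloaddition of a nitrile imine to an alkyne.

Take the two molecules in turn. The nitrile imine `[CH:4]#[N+:1][NH-:9]` is a chain of three heavy atoms, C4, N1 and N9. C4 carries one hydrogen and is joined to N1 by a triple bond. N1 bears the formal positive charge and is joined to N9 by a single bond. N9 carries one hydrogen and the formal negative charge. These two hydrogens are the only substituents on the chain.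

The alkyne `C1CC1[C:5]#[CH:8]` is terminal. C8 carries one hydrogen, C5 carries a cyclopropyl group, and a triple bond joins C5 to C8. The cyclopropyl group is a ring of three carbons, attached to C5 through one of them.

Now pair the ends. C4, the carbon end of the chain, bonds to C5, the alkyne carbon with the cyclopropyl group. N9, the nitrogen end of the chain, bonds to C8, the alkyne carbon with the hydrogen. At the saddle point the reacting atoms form a ring of five atoms.

The product `C1CC1[c:5]1[cH:4][n:1][nH:9][cH:8]1` is a neutral molecule with a new five-membered ring of C4, N1, N9, C8 and C5, and the formal charges are gone. C4, C8 and N9 each bear one hydrogen, C5 bears the cyclopropyl group, and N1 bears no hydrogen.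

Both barriers are electronic energies in the gas phase, counted from the separated molecules, on geometries from B3LYP-D3(BJ)/def2-SVP.

8.0 kcal/mol at B3LYP-D3(BJ)/def2-SVP, 9.9 kcal/mol at B3LYP-D3(BJ)/def2-TZVP: this step's barrier moves by +1.9 kcal/mol between the two.

Of its class 103 steps are computed alike: for them that move has a median of +2.5 kcal/mol, and eight of ten lie between +2.0 kcal/mol and +3.6 kcal/mol: this step lies under the lower end of that span.

The barrier at B3LYP-D3(BJ)/def2-SVP with the class's median added came within 1.1 kcal/mol of the barrier at B3LYP-D3(BJ)/def2-TZVP in eight of ten or more of these steps: allow for as much on a next step of the class.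

Held against this step: the sum, 10.5 kcal/mol, lies 0.6 kcal/mol from the barrier at B3LYP-D3(BJ)/def2-TZVP, 9.9 kcal/mol: inside the allowance.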